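In the step `CCc1ccc(/[C:3]([N:5]=[N+:9]=[N-:4])=[N:8]\C)cc1>>CCc1ccc(-[c:3]2[n:5][n:9][n:4][n:8]2C)cc1`, which bonds are new on the product side, which are gone, and what sits at the reacting atoms? The step drawn here, read from left to right, is an azide-tetrazole ring closure.

C3 carries a phenyl ring with an ethyl group para to it, and N8 carries a methyl group. On the left stands `CCc1ccc(/[C:3]([N:5]=[N+:9]=[N-:4])=[N:8]\C)cc1`, one open-chain molecule in which C3-N8 is drawn as a double bond. Its azide group is attached to C3 through N5 and ends in N4, with a formal positive charge on N9 and a formal negative charge on N4. On the right stands `CCc1ccc(-[c:3]2[n:5][n:9][n:4][n:8]2C)cc1`, a single molecule with no formal charges, built on a five-membered ring of one carbon and four nitrogens. The new bond is N8-N4, which joins the nitrogen bearing the methyl group to the far end of the azide group. Written with alternating single and double bonds in the ring, the product has C3-N5 risen to a double bond, and N8-C3 and N5-N9 each dropped to a single bond. Every pair of atoms bonded on the left is still bonded on the right, so the drawing shows no bond gone outright.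

The class is one in which one molecule becomes another; the level is B3LYP-D3(BJ)/def2-SVP in the gas phase, for geometries and harmonic frequencies too; for both reaction energies the reactant side's energy is taken off the product side's: a difference between the reactant and the product, each at its lowest located minimum; 298.15 K, every species an ideal gas at 1 atm. This step has an electronic reaction energy of -18.2 kcal/mol; in free energy it stands at -15.7 kcal/mol: a correction of +2.5 kcal/mol. The entropy term alone comes to +1.5 kcal/mol: as many molecules leave as entered, and what changes is mostly vibration; zero-point energy and thermal enthalpy make up the other +1.0 kcal/mol of the correction. Over 14,077 computed steps of every class in which one molecule becomes another (up to 26 non-hydrogen atoms), around a median of 0.0 kcal/mol, four in five of the corrections lie from -1.7 kcal/mol to +2.8 kcal/mol; where no class is known, nothing is added to the electronic reaction energy; keep a margin of 2.8 kcal/mol. Within the class, over 401 counted steps, the correction has its median at +2.2 kcal/mol; +1.9 kcal/mol to +2.7 kcal/mol holds four of five; the step told here stands inside that range. The class's rule gives a further step's reaction energy in free energy as its electronic reaction energy plus 2.2 kcal/mol, give or take 0.5 kcal/mol, as far as that range reaches from the median; the two margins come from how far the corrections scatter; the error of the level itself is in neither. On this step the coarser rule adds nothing: -18.2 kcal/mol against -15.7 kcal/mol computed, 2.5 kcal/mol apart, inside the coarser rule's margin of 2.8 kcal/mol. Worked with the class's median, -18.2 kcal/mol plus 2.2 kcal/mol comes to -16.0 kcal/mol, 0.3 kcal/mol from the computed -15.7 kcal/mol, inside the class's margin of 0.5 kcal/mol; on this step the class's rule is the closer of the two.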